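In `N#Cc1ccc([N:6]=[N+:5]=[N-:9])cc1.C[C:3]#[C:2]C(F)F>>C[c:3]1[n:9][n:5][n:6](-c2ccc(C#N)cc2)[c:2]1C(F)F` two bonds have to be made, N6-C2 and N9-C3, and the drawing shows none broken outright. N6 is the azide nitrogen that carries the aryl ring with its cyano group, N9 is the terminal nitrogen of the azide, C2 is the alkyne carbon that bears the difluoromethyl group, and C3 is the alkyne carbon that bears the methyl group. The bonds C2-C3 and N5-N9 both stay in the product, inside the new ring.

The step drawn here, read from left to right, is a 1,3-dipolar cycloaddition of an azide to an alkyne.

What has to be known before a barrier for this step can be quoted? Which kind of energy is meant, counted from which starting point, by which method, in which surroundings? The saddle point is one structure, yet each of those choices attaches another number to it. Every quoted height rests on a convention, and this one has to be named: unless something else is named, barriers are counted from the complex of the two partners and given in electronic energy, in the gas phase, at ωB97M-V/def2-TZVP//B3LYP-D3(BJ)/def2-SVP. On that count the calculation finds a 24.6 kcal/mol barrier at ωB97M-V/def2-TZVP//B3LYP-D3(BJ)/def2-SVP in the gas phase, in electronic energy, above the complex of the two partners.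

Does the bare electronic number stand once the molecules are allowed to vibrate? Zero-point energy is the vibrational energy that a molecule keeps even in its lowest state. With that term counted, the saddle point lies at a 24.5 kcal/mol barrier at ωB97M-V/def2-TZVP//B3LYP-D3(BJ)/def2-SVP in the gas phase, in electronic energy with zero-point energy, above the complex of the two partners. Enthalpy is the next kind to check, and here the step shows a 23.6 kcal/mol barrier at ωB97M-V/def2-TZVP//B3LYP-D3(BJ)/def2-SVP in the gas phase, in enthalpy, above the complex of the two partners. Free energy comes next, with a 26.4 kcal/mol barrier at ωB97M-V/def2-TZVP//B3LYP-D3(BJ)/def2-SVP in the gas phase, in free energy (harmonic, 1 atm), above the complex of the two partners. The low modes need a separate look, and that treatment yields a 25.7 kcal/mol barrier at ωB97M-V/def2-TZVP//B3LYP-D3(BJ)/def2-SVP in the gas phase, in free energy (low modes after Grimme, 1 atm), above the complex of the two partners. The standard state is the last choice of this kind to test. With the other standard state, the harmonic treatment comes to a 26.4 kcal/mol barrier at ωB97M-V/def2-TZVP//B3LYP-D3(BJ)/def2-SVP in the gas phase, in free energy (harmonic, 1 M), above the complex of the two partners. The low-mode treatment on that same footing gives a 25.7 kcal/mol barrier at ωB97M-V/def2-TZVP//B3LYP-D3(BJ)/def2-SVP in the gas phase, in free energy (low modes after Grimme, 1 M), above the complex of the two partners.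

What if the geometries stay and the method alone is exchanged? With the saddle point and the minima on both sides kept as optimised at B3LYP-D3(BJ)/def2-SVP, the barrier in electronic energy above the complex of the two partners in the gas phase comes to 20.8 kcal/mol at B3LYP-D3(BJ)/def2-SVP, 18.9 kcal/mol at B3LYP-D3(BJ)/6-31G(d), 22.4 kcal/mol at B3LYP-D3(BJ)/def2-TZVP, 24.5 kcal/mol at ωB97X-D/def2-SVP and 24.6 kcal/mol at ωB97M-V/def2-TZVP. Each departure can also be stated on its own. Taking them one at a time, set against B3LYP-D3(BJ)/def2-SVP, B3LYP-D3(BJ)/6-31G(d)//B3LYP-D3(BJ)/def2-SVP lowers the barrier, counted from the complex of the two partners, by 1.9 kcal/mol; both barriers are in electronic energy in the gas phase. Next, set against B3LYP-D3(BJ)/def2-SVP, B3LYP-D3(BJ)/def2-TZVP//B3LYP-D3(BJ)/def2-SVP raises the barrier, counted from the complex of the two partners, by 1.6 kcal/mol; both barriers are in electronic energy in the gas phase. Last of the three, set against B3LYP-D3(BJ)/def2-SVP, ωB97X-D/def2-SVP//B3LYP-D3(BJ)/def2-SVP raises the barrier, counted from the complex of the two partners, by 3.7 kcal/mol; both barriers are in electronic energy in the gas phase.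

And what do surroundings do to the saddle point? Take the continuum models one by one. The barrier, counted from the complex of the two partners, rises by 1.1 kcal/mol on the way from the gas phase into a conductor-like polarizable continuum model of acetonitrile, at B3LYP-D3(BJ)/def2-SVP, in electronic energy. Alongside it, the barrier, counted from the complex of the two partners, moves by 0.3 kcal/mol on the way from the gas phase into the SMD (solvation model based on density) continuum model of acetonitrile, at B3LYP-D3(BJ)/def2-SVP, in electronic energy: the two values count as about the same. Then, the barrier, counted from the complex of the two partners, moves by 0.6 kcal/mol on the way from the gas phase into a conductor-like polarizable continuum model of toluene, at B3LYP-D3(BJ)/def2-SVP, in electronic energy: the two values count as about the same. Lastly, the barrier, counted from the complex of the two partners, moves by 0.5 kcal/mol on the way from the gas phase into the SMD (solvation model based on density) continuum model of toluene, at B3LYP-D3(BJ)/def2-SVP, in electronic energy: the two values count as about the same.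

Where does the step lead? The step carries a -62.9 kcal/mol reaction energy at ωB97M-V/def2-TZVP//B3LYP-D3(BJ)/def2-SVP in the gas phase, in electronic energy, between the minima at the two ends of the path. The same path shows a -60.3 kcal/mol reaction energy at B3LYP-D3(BJ)/def2-SVP in the gas phase, in electronic energy, between the minima at the two ends of the path.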